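`COC[N:6]([C:2](C)=[O:1])[Si:3](C)(C)C`

Three groups sit on the nitrogen N6 in the reaction `COC[N:6]([C:2](C)=[O:1])[Si:3](C)(C)C>>COC/[N:6]=[C:2](\C)[O:1][Si:3](C)(C)C`: a methoxymethyl group joined through its methylene carbon, an acetyl group joined through its carbonyl carbon C2, and a trimethylsilyl group joined through Si3. As drawn, from left to right, this step is a 1,3-shift of a silyl group from nitrogen to oxygen. The reactant `COC[N:6]([C:2](C)=[O:1])[Si:3](C)(C)C` is a tertiary amide with no ring and no formal charge. Its carbonyl carbon C2 is doubly bonded to O1 and also bears a methyl group, so the atoms N6, C2 and O1 form an open chain with the silicon on its nitrogen end. Si3 carries three methyl groups, and N6 is its fourth neighbour. O1 has C2 as its sole neighbour and stands free to take up a further bond. The methoxymethyl group, the methyl group on C2 and the three methyl groups on silicon keep all their drawn bonds through the step. Si3-N6 breaks and Si3-O1 forms, and these are the two bonds to silicon that the step exchanges. In the same step N6-C2 rises to a double bond, and C2-O1 drops to a single bond. The product `COC/[N:6]=[C:2](\C)[O:1][Si:3](C)(C)C` is a silyl imidate, an isomer of the reactant, and its new features are the silicon-oxygen single bond and the carbon-nitrogen double bond. That double bond is drawn with the methoxymethyl group on N6 and the methyl group on C2 on the same side. On geometries from B3LYP-D3(BJ)/def2-SVP throughout: electronic energies in the gas phase, with barriers from the reactant at its lowest located minimum. This step's barrier is 19.4 kcal/mol at B3LYP-D3(BJ)/def2-SVP and 17.2 kcal/mol at ωB97M-V/def2-TZVP: it moves by -2.2 kcal/mol. In its class, 92 steps computed alike, the same change comes to -2.1 kcal/mol in the median and to between -3.6 kcal/mol and -1.5 kcal/mol in eight of ten: this step lies inside that span. In eight of ten or more of these steps the class's median, added to the barrier at B3LYP-D3(BJ)/def2-SVP, gave the barrier at ωB97M-V/def2-TZVP to within 1.5 kcal/mol: on a next step of the class computed alike allow for that much. For this step the sum is 17.3 kcal/mol and the barrier at ωB97M-V/def2-TZVP 17.2 kcal/mol: 0.1 kcal/mol apart, within the allowance; with nothing added the two barriers lie 2.2 kcal/mol apart; this step is one of the 92 steps counted.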